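`C[N+:5]([B-:2](F)(F)[CH2:8][C:3](c1ccncc1)=[CH2:4])=[CH2:7]`

Two fluorine atoms sit on B2, a methyl group on N5, and a pyridine ring, joined through the ring carbon opposite its nitrogen, on C3 in the step `C[N+:5]([B-:2](F)(F)[CH2:8][C:3](c1ccncc1)=[CH2:4])=[CH2:7]>>C[N:5]([B:2](F)F)[CH2:7][CH2:4][C:3](c1ccncc1)=[CH2:8]`. As drawn, from left to right, this step is a transfer of the allyl group from boron to the imine carbon within the adduct of an allylborane with an imine, over a ring of six, giving an aminoborane. The reactant is a single molecule with a formal positive charge on N5 and a formal negative charge on B2, and the B2-N5 bond joins these two atoms. Boron has four neighbours in it: the two fluorine atoms, N5 and the methylene carbon C8. C8 links boron to C3, and C3 is double-bonded to the terminal methylene carbon C4. N5 is double-bonded to a second methylene end, C7. C4 and C7 share no bond in the reactant; the chain C7, N5, B2, C8, C3, C4 connects them over five bonds. In the step, C4-C7 forms and C8-B2 breaks. C4-C3 drops to a single bond, and C3-C8 rises to a double bond. N5-C7 drops to a single bond. At the saddle point the six reacting atoms B2, N5, C7, C4, C3 and C8 form a ring, in the chair shape. In the product `[CH2:8]=[C:3]([CH2:4][CH2:7][N:5](C)[B:2](F)F)c1ccncc1`, C7 and C4 are methylene groups in a two-carbon link between N5 and C3, the alkene of C3 ends in the methylene carbon C8, boron has three neighbours, the two fluorine atoms and N5, and no formal charges remain. Counted from the reactant at its lowest located minimum: electronic energies, gas phase, geometries from B3LYP-D3(BJ)/def2-SVP throughout. +4.4 kcal/mol: by so much this step's barrier moves from B3LYP-D3(BJ)/def2-SVP, 4.4 kcal/mol, to ωB97M-V/def2-TZVP, 8.8 kcal/mol. In its class the 192 steps computed alike have a median move of +3.8 kcal/mol; eight of ten moves range from +2.8 kcal/mol to +4.7 kcal/mol: this step lies inside that span. For a next step computed alike, put the ωB97M-V/def2-TZVP barrier at the B3LYP-D3(BJ)/def2-SVP barrier plus the class's median, allowance 1.0 kcal/mol: among the steps counted the allowance covered eight of ten or more. Taken as it is, this step's barrier at B3LYP-D3(BJ)/def2-SVP misses the one at ωB97M-V/def2-TZVP by 4.4 kcal/mol; the class's median added gives a sum of 8.2 kcal/mol, 0.6 kcal/mol away: within the allowance. This step is one of the 192 steps counted.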